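Two bonds have to be made in `[N-:6]=[N+:9]=[O:4].C[Si](C)(C)[C:5]#[CH:3]>>C[Si](C)(C)[c:5]1[o:4][n:9][n:6][cH:3]1`: O4-C5 and N6-C3. As drawn, from left to right, this step is a 1,3-dipolar cycloaddition of nitrous oxide to an alkyne. Nitrous oxide, `[N-:6]=[N+:9]=[O:4]`, is an open chain of three atoms, with N9 in the middle carrying the formal positive charge, N6 at one terminus carrying the formal negative charge, and O4 at the other terminus. The alkyne `[CH:3]#[C:5][Si](C)(C)C` has C5 and C3 joined by a triple bond; a trimethylsilyl group stands on C5 and a hydrogen on C3. The product `C[Si](C)(C)[c:5]1[cH:3][n:6][n:9][o:4]1` is one neutral molecule with a five-membered ring built from O4, N9, N6, C3 and C5. The new bond O4-C5 joins the oxygen terminus to the silyl-bearing carbon, and the new bond N6-C3 joins the nitrogen terminus to the carbon bearing hydrogen. O4-N9, drawn double in nitrous oxide, drops to a single bond. C5-C3, a triple bond in the alkyne, is a double bond in the ring. The formal charges on N6 and N9 are gone on the product side. Both reaction energies are differences between the separate, relaxed molecules of the two sides, product side less reactant side; throughout this class two molecules become one; the level is B3LYP-D3(BJ)/def2-SVP in the gas phase, for geometries and harmonic frequencies too. This step has an electronic reaction energy of -40.8 kcal/mol; with zero-point energy it stands at -37.4 kcal/mol: a correction of +3.4 kcal/mol. Zero-point energy is what vibrations hold even at absolute zero, and the correction is its change from the reactant side to the product side; where two molecules join, part of their translation and rotation turns into new vibrations, which add to the product side's zero-point energy. Whatever the class, over 30,156 computed steps in which two molecules become one, the largest with 28 non-hydrogen atoms, the corrections have +4.5 kcal/mol as their median, and four in five of them lie from +3.4 kcal/mol to +5.6 kcal/mol; without a class to go by, the rule by the count of molecules gives the estimate: the electronic reaction energy plus 4.5 kcal/mol, with a margin of 1.1 kcal/mol. That margin comes from the classes counted, most of them cycloadditions, and holds less often outside them. The 119 steps counted for this class have their median correction at +3.6 kcal/mol, and four in five of the corrections lie between +3.3 kcal/mol and +3.8 kcal/mol; the step told here stands inside that range. The class's own rule puts the reaction energy with zero-point energy of a further step of the class at its electronic reaction energy plus 3.6 kcal/mol, margin 0.3 kcal/mol, and at least four in five of the counted corrections lie that near the median; a margin here is on the correction alone, not on the reaction energy's own accuracy. The rule by the count of molecules, worked on this step, gives -36.3 kcal/mol where the calculation has -37.4 kcal/mol: 1.1 kcal/mol apart, inside that rule's margin of 1.1 kcal/mol. The class's rule yields -40.8 kcal/mol plus 3.6 kcal/mol, that is -37.2 kcal/mol, and leaves 0.2 kcal/mol to the computed -37.4 kcal/mol: inside the class's margin of 0.3 kcal/mol; on this step the class's rule is the closer of the two.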